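The forecaster's first thought on seeing `C[C-:3](C)[NH+:4]=[CH2:8].C[CH:1]=[CH2:2]>>C[CH:1]1[CH2:2][CH2:8][NH:4][C:3]1(C)C` would be of a ylide adding across a double bond to close a ring. Partner A is `[CH2:8]=[NH+:4][C-:3](C)C`, which bears C3, N4 and C8, and partner B is `[CH2:2]=[CH:1]C`, which bears C1 and C2. In partner A the chain runs from C3 through N4 to C8. C3 carries two methyl groups and a formal negative charge, N4 carries a hydrogen and a formal positive charge, and C8 is a methylene end joined to N4 by a double bond. In partner B, C1 carries the methyl group and a hydrogen, and C2 is the methylene end of the double bond. Two new bonds must form, C3-C1 and C8-C2. They tie the two ends of the chain to the two ends of the double bond, and the drawn product is a five-membered ring of N4, C3, C1, C2 and C8. C3 and C1 are the carbons with methyl groups, so the drawn pairing joins substituted carbon to substituted carbon and methylene end to methylene end.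

The forecaster pictured partner A as a very reactive dipole with a high-lying filled orbital. The forecaster judged propene to offer a weak but adequate acceptor orbital. From these two partners alone, the barrier should be low. The forecaster argued that the methyl groups would make both C3 and C1 harder to approach. It thought the pairing of the two most substituted carbons the worse of the two ways of joining the partners, and it expected a barrier somewhat above that of the unsubstituted ylide with ethylene. The contact between the two methylene ends, C8-C2, should be well advanced. The forecaster expected the contact between the substituted carbons, C3-C1, to trail it and stay clearly longer. The forecaster concluded that so reactive a dipole and so low a barrier should place the saddle point early, with both forming bonds still long.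

For the energies that come next, the level is ωB97M-V/def2-TZVP//B3LYP-D3(BJ)/def2-SVP in the gas phase and the energies are given in electronic energy, unless something else is named; a barrier is counted from the separated molecules. One check comes from a barrier in electronic energy above the separated molecules at M06-2X/def2-TZVP//B3LYP-D3(BJ)/def2-SVP in the gas phase that comes to 2.4 kcal/mol. The main figure is a barrier in electronic energy above the separated molecules at ωB97M-V/def2-TZVP//B3LYP-D3(BJ)/def2-SVP in the gas phase that comes to 2.6 kcal/mol. The blind forecast of 10.0 kcal/mol for the barrier in electronic energy above the separated molecules at ωB97M-V/def2-TZVP//B3LYP-D3(BJ)/def2-SVP in the gas phase came out 7.4 kcal/mol too high.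

The energy can also be looked at partner by partner. Reshaping partner A takes an electronic distortion energy of partner A of 8.6 kcal/mol at B3LYP-D3(BJ)/def2-SVP in the gas phase. Partner B needs an electronic distortion energy of partner B of 5.6 kcal/mol at B3LYP-D3(BJ)/def2-SVP in the gas phase. Set against these stands an electronic interaction energy of -13.9 kcal/mol between the two distorted partners at the transition state at B3LYP-D3(BJ)/def2-SVP in the gas phase.

Next come the two new bonds, beginning with the contact between the substituted carbons. The optimised structure has C3-C1 measuring 2.47 Å at the transition state; the forecast of 2.50 Å for C3-C1 came out 0.03 Å too long, which counts as a hit. The contact between the methylene ends comes out with C8-C2 measuring 2.46 Å, and the forecast of 2.20 Å for C8-C2 came out 0.26 Å too short. Set beside these stand C3-C1 measuring 1.56 Å at the product end of the path and C8-C2 measuring 1.56 Å.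

Lengths alone leave open how much bonding has changed, and the electrons can speak to that. The bond orders are of Wiberg's kind, in the IAO basis and the charges are IAO charges, at B3LYP-D3(BJ)/def2-SVP. The two new bonds appear as C3-C1 with a bond order of 0.25 at the transition state and C8-C2 with a bond order of 0.28. The bonds that the partners bring with them stand at C3-N4 with a bond order of 1.30, C8-N4 with a bond order of 1.30 and C1-C2 with a bond order of 1.65. The next question is where the electrons go. Partner A has given up 0.15 e of charge at the transition state, and partner B has taken up 0.15 e of charge at the transition state.

What remains is the progress of the new bonds along the path. C3-C1 has covered 24% of the way to its product bond order at the transition state, and C8-C2 has covered 27% of the way to its product bond order. At the transition state, C8-C2 and C3-C1 are about equally far along, and along the path the bonds change in one stage. On average the two forming bonds stand at 25% of their change in bond order at the transition state. On the position along the path, the blind forecast that the transition state would be early holds: the saddle point is early.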